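Start at the reactant end, with every bond still as drawn. The reactant is `[H]/N=[C:4](/O)[CH:9](O)[C-:8]=[NH2+:5]`. C9 is the carbon in the middle: it bears a hydroxyl group and a hydrogen, and it is joined to C4 on one side and to C8 on the other. C4 is the carbon of the group that holds an imine nitrogen and a hydroxyl. C8 is drawn with a negative formal charge and a double bond to N5, which bears two hydrogens and a positive formal charge.

The product is `[H]/N=[C:4](O)\[C:8]([NH2:5])=[CH:9]\O`. Here C4 is attached to C8, and C9 is left as the end of a carbon-carbon double bond with its hydroxyl group still on it. So the whole group around C4 moves from one carbon to its neighbour. Reading the two drawings side by side gives the list of changes. C4-C8 forms. C4-C9 breaks. C8-C9 rises to a double bond. C8-N5 drops to a single bond, and the formal charges on C8 and N5 are gone in the product. While C4 is in contact with both carbons, the three atoms C4, C8 and C9 make up a three-membered ring.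

That leaves several things open. How high is the climb for such a shift? Where on the way does the top lie? Do the changes come in one go, or with a pause between them? And where do C4-C8 and C4-C9 stand at the two ends of the stretch in which the bonds change?

Two conventions come in ahead of the figures. For the energies, energies are given in electronic energy at B3LYP-D3(BJ)/def2-SVP in the gas phase, unless something else is named, and a barrier is counted from the minimum at the reactant end of the path. For the bonding, the bond orders are of Wiberg's kind, in the IAO basis and the charges are IAO charges.

Look now at the start of that stretch, and at the two bonds that C4 has a part in. The calculation gives that at 2% of the stretch of the path in which the bonds change the electronic energy at B3LYP-D3(BJ)/def2-SVP in the gas phase is 8.1 kcal/mol above the minimum at the reactant end of the path, with C4-C8 at 2.17 Å (bond order 0.08), C4-C9 at 1.56 Å (0.88).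

The next thing to look for is the top of the path. According to the calculation, the transition state comes at 36% of the stretch of the path in which the bonds change. At that place the thing to check is how C4 stands between its two carbon neighbours, and the calculation gives that at 36% of the stretch of the path in which the bonds change the electronic energy at B3LYP-D3(BJ)/def2-SVP in the gas phase is 24.1 kcal/mol above the minimum at the reactant end of the path, with C4-C8 at 1.76 Å (bond order 0.54), C4-C9 at 1.76 Å (0.54). As to its character, judged by how far the bond changes have come, the transition state is central.

How high is that top as a barrier? The calculation gives a 24.1 kcal/mol barrier in electronic energy above the minimum at the reactant end of the path at B3LYP-D3(BJ)/def2-SVP in the gas phase. With energies taken at a second level on the same geometries, it gives a 26.8 kcal/mol barrier in electronic energy above the minimum at the reactant end of the path at ωB97M-V/def2-TZVP//B3LYP-D3(BJ)/def2-SVP in the gas phase.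

Now the question of a pause. The calculation finds that along the path the bonds change in one stage. For the two bonds at C4 taken one at a time, C4-C8 reaches half of its change at 35% of the stretch of the path in which the bonds change, and C4-C9 reaches half of its change at 40% of that stretch.

What remains is the product end. The points to check there are the distance of C4 from the carbon it has left, its bond to the carbon it has joined, and the energy counted from the starting minimum. The calculation gives that at 99% of the stretch of the path in which the bonds change the electronic energy at B3LYP-D3(BJ)/def2-SVP in the gas phase is -8.7 kcal/mol above the minimum at the reactant end of the path, with C4-C8 at 1.49 Å (bond order 0.98), C4-C9 at 2.22 Å (0.06).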